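For the reaction of the substrate with the thioglycolate thiolate, `[CH:7](=[CH:4]\c1ccsc1)/[C:1](=O)C(=O)N1CCN(c2ccc(cc2F)N2C[C@@H](OC2=O)CNC(=O)C)CC1.O(C)C(=O)C[S-:2]>>Fc1cc(N2C(O[C@H](C2)CNC(=O)C)=O)ccc1N1CCN(C(=O)/[C:1](=[CH:7]\[C@H:4](c2cscc2)[S:2]CC(OC)=O)[O-])CC1`, how high is the barrier and how long is C4-S2 at the saddle point?

The forecaster reasoned that the sulfur anion would bond to C4 and push the alkene electrons through C7 onto the ketone oxygen. The forecaster was shown the structures, the bonds that change, the method and the questions, but no number. As drawn, the step is a conjugate addition of a thiolate to an unsaturated carbonyl compound. In the drawn reactant C1 carries the ketone oxygen and is bonded to an amide carbon, C7 is double-bonded to C4, and C4 bears a thiophene ring. In the drawn product C4-S2 is a new bond, C7-C4 drops to a single bond, C1-C7 becomes double and the bond from C1 to the ketone oxygen drops to a single bond.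

The forecaster judged that the alpha-keto arrangement would make the acceptor more electrophilic than a simple enone. A twisted amide carbonyl might give only part of that benefit. The thienyl ring should work the other way, since its conjugation with the alkene would be lost on addition. The forecaster expected the ester group to temper the thiolate somewhat. In the gas phase the bare anion should remain reactive and meet little intrinsic resistance. The forecaster argued that the anion would have to leave favourable contacts with the substrate and reorganize to reach C4, and that this cost would leave a real barrier. The large molecule might also offer sites that bind the anion better than the approach geometry does. The forecaster reasoned that a stabilized enolate should make the addition exothermic or close to it, and that the saddle point should therefore be early. The forecaster concluded that the large sulfur atom and its long-range interaction should keep C4-S2 well beyond a normal single bond at the transition state.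

The source of the energies and coordinates is a neural network potential named OrbMol v2. The potential aims to copy ωB97M-V/def2-TZVPD. Geometries and energies both include a correction from a small network taught on like steps at the potential's target DFT level. The zero is the complex of both partners, with gas-phase electronic energy. The calculation gives the step a barrier of 10.7 kcal/mol. The blind guess of 5.0 kcal/mol for the barrier came out 5.7 kcal/mol too low. The step also has a reaction energy that comes to 7.1 kcal/mol from start to end of the path. At this level and from this zero the addition is uphill, so the guess that it would be exothermic or close to it did not hold. The barrier is counted from one arrangement and conformer of the partners, and a lower one may exist.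

How far have the bonds changed? Wiberg bond orders and charges come from GFN2-xTB. Among the bonds that change, the computation shows a bond order of 0.37 for C4-S2 in the transition structure, a bond order of 1.43 for C7-C4 and a bond order of 1.26 for C1-C7. The substrate has taken up electron density at the saddle point, and the thioglycolate thiolate has given up electron density at the transition state.

The final question concerns the length of the forming bond. The new bond shows a C4-S2 length of 1.91 Å at the product end. Next comes C4-S2 measuring 2.40 Å at the saddle point. The forecast of 2.45 Å for C4-S2 proved 0.05 Å too long. The saddle point lies below the separated partners.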